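`C[S@:7]([CH2:1][CH3:2])=[N:8]C(=O)OCC#N`

S7 carries a methyl group, an ethyl group and N8, which is drawn with a double bond to the sulfur. N8 in turn bears a carbonyl carbon, and that carbon bears an oxygen leading through a methylene to a cyano group. The reaction as drawn is `C[S@:7]([CH2:1][CH3:2])=[N:8]C(=O)OCC#N>>[CH2:2]=[CH2:1].C[S:7][NH:8]C(=O)OCC#N`. As drawn, from left to right, this step is a syn elimination of a sulfilimine over five centres, the nitrogen taking the beta hydrogen, giving an alkene and a sulfenamide. On the left stands one molecule, the sulfilimine, whose sulfur is drawn as a stereocentre. C1 is the methylene of the ethyl group, bonded to S7, and C2 is the methyl end of that group, holding H2 among its three hydrogens. The five centres are H2, C2, C1, S7 and N8. On the right stand two molecules. One is ethene, made of C1 and C2 with two hydrogens on each. The other is the sulfenamide, whose sulfur bears the methyl group and N8, and whose nitrogen bears H2, S7 and the carbonyl carbon. The link between sulfur and nitrogen is drawn double on the left and single on the right. H2 passes from C2 to N8, and H2-N8 is the new bond on the product side. H2-C2 and C1-S7 are gone, and C2-C1 rises to a double bond. All energies are electronic energies in the gas phase; by reaction energy is meant the difference between the separate, relaxed molecules of the two sides; one set of geometries, optimised at B3LYP-D3(BJ)/def2-SVP, serves both levels. At B3LYP-D3(BJ)/def2-SVP this step's reaction energy is -2.9 kcal/mol; at B3LYP-D3(BJ)/def2-TZVP it is 1.2 kcal/mol; that is a shift of +4.1 kcal/mol; the reaction energy's sign turns between the two levels. For this class (95 counted steps), the median shift is +3.6 kcal/mol and eight of ten fall between +2.5 kcal/mol and +4.8 kcal/mol; among those counted, this step lies inside that span. As to a further step of the class, add 3.6 kcal/mol to the value at B3LYP-D3(BJ)/def2-SVP, and the result estimates that step's reaction energy at B3LYP-D3(BJ)/def2-TZVP, allowing 1.2 kcal/mol (how far that span reaches from its median); such a margin covers the move from one level to the other and says nothing of the error left at the second. Worked on this step, -2.9 kcal/mol plus 3.6 kcal/mol makes 0.7 kcal/mol; the calculation at B3LYP-D3(BJ)/def2-TZVP has 1.2 kcal/mol, 0.5 kcal/mol away, inside the margin; if the 3.6 kcal/mol is left out, the gap comes to 4.1 kcal/mol.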